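In `CC(C)=[C:1]=[O:5].O=[C:7]=[C:6](Cl)Cl>>CC(C)=[C:1]1[O:5][C:7](=O)[C:6]1(Cl)Cl`, C6-C1 has to form, C7-O5 has to form, C6-C7 drops to a single bond and C1-O5 drops to a single bond. As drawn, from left to right, this step is a [2+2] cycloaddition of two ketenes to a 4-alkylidene beta-lactone (the diketene type). The molecule on the left, `CC(C)=[C:1]=[O:5]`, is dimethylketene: C1 is its central carbon, O5 its oxygen, and two methyl groups stand on the carbon at the other end of its chain. Its partner, `O=[C:7]=[C:6](Cl)Cl`, is dichloroketene, in which C7 is the central carbon and C6 the end carbon, with two chlorine atoms on C6. C7 also carries a second oxygen atom, unlabelled, which stands outside the ring of the product as its carbonyl oxygen. The two molecules take part through different atoms: dichloroketene through both of its carbons, dimethylketene through its central carbon and its oxygen. No hydrogen atom stands at any of the four reacting atoms. The product, `CC(C)=[C:1]1[O:5][C:7](=O)[C:6]1(Cl)Cl`, is one molecule holding a four-membered ring of three carbon atoms and one oxygen atom. In that ring, C1 and C7 each stand between O5 and C6. The step has no leaving fragment: every atom of the two ketenes is found in the product. Energies, geometries and harmonic frequencies alike come from B3LYP-D3(BJ)/def2-SVP, gas phase; throughout this class two molecules become one; the two reaction energies told here are taken between the separate, relaxed molecules of the two sides, as the product side's energy less the reactant side's. A correction of +3.1 kcal/mol leads from this step's reaction energy of -41.5 kcal/mol in electronic energy to -38.4 kcal/mol with zero-point energy. Zero-point energy is what vibrations hold even at absolute zero; two molecules end as one, so free motion has turned into further vibrations, and the product side holds more zero-point energy. Across all classes, over 22,029 computed steps in which two molecules become one (none larger than 28 non-hydrogen atoms), the correction has a median of +4.5 kcal/mol, and four in five lie between +3.4 kcal/mol and +5.6 kcal/mol; where no class is known, add 4.5 kcal/mol to the electronic reaction energy and keep a margin of 1.1 kcal/mol. That margin comes from the classes counted, most of them cycloadditions, and holds less often outside them. Narrowed to this class (134 counted steps) the median correction is +4.1 kcal/mol and four in five fall between +3.8 kcal/mol and +4.7 kcal/mol; this step's own correction lies under that range. The reaction energy with zero-point energy of a further step of this class is estimated by its electronic reaction energy plus 4.1 kcal/mol, the margin being 0.6 kcal/mol (how far that range reaches from its median); what the margin covers is the correction's spread, not the error of a reaction energy. Here the rule by the count of molecules yields -37.0 kcal/mol and the calculation -38.4 kcal/mol: a gap of 1.4 kcal/mol, outside that rule's margin of 1.1 kcal/mol. Worked with the class's median, -41.5 kcal/mol plus 4.1 kcal/mol comes to -37.4 kcal/mol, 1.0 kcal/mol from the computed -38.4 kcal/mol, outside the class's margin of 0.6 kcal/mol; here the class's rule comes nearer.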